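The forecaster saw the structures, the bonds that change and what was asked, and it saw no number of the calculation. The reaction as drawn is `FC(F)(c1nn(CC(N2CCN(c3ccc(c(c3)OC)Cl)CC2)=O)c([c:4]1[Cl:3])CN(C)C)F.C[S-:1]>>c1(C(F)(F)F)nn(CC(N2CCN(CC2)c2ccc(Cl)c(c2)OC)=O)c([c:4]1[S:1]C)CN(C)C.[Cl-:3]`.

The change drawn is an attack of an anionic nucleophile at an aromatic carbon that bears a halogen.

What can be read off the drawing? The substrate carries a pyrazole ring. That ring has five atoms, two of them nitrogen. C4 of the ring bears Cl3, and its two carbon neighbours bear the trifluoromethyl group and the dimethylaminomethyl group. The methanethiolate has its negative charge on S1. C4-S1 forms and C4-Cl3 breaks, and chloride leaves.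

How high should the barrier be? The forecaster pictured C4 as a poorly activated carbon. It expected the trifluoromethyl group and the pyridine-like nitrogen to give some help. The forecaster thought the methanethiolate would gain little from bonding to such a carbon. It reasoned that in the gas phase the reactants would be well bound to each other, and that this binding would add to the barrier. It expected the ring to pay a further cost at the transition state. From these costs the forecaster inferred its figure for the barrier.

What should the two bonds look like at the saddle point? The forecaster judged chloride a good leaving group and expected a fairly central transition state. It expected C4-Cl3 to be clearly stretched, and it expected C4-S1 to be partly formed.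

How high does the barrier lie, then? Both energies and geometries were computed with OrbMol v2, a neural network potential. Numbers mean gas-phase free energy (1 atm, 298 K, Grimme's treatment of low modes), measured from the partners' complex. For the attack of S1 on C4 the calculation yields a barrier of 27.2 kcal/mol. The blind forecast of 27.0 kcal/mol for the barrier lies 0.2 kcal/mol under the calculated value. The barrier counts from a single arrangement and conformer of the partners, and a lower one is not ruled out.

What does the step as a whole release or cost? For the whole step there is a reaction energy of -22.1 kcal/mol, between the two end minima, where the products lie together as one complex.

How far has the new bond formed at the transition state? Charges and Wiberg bond orders are those of GFN2-xTB. The new bond comes to C4-S1 at 1.76 Å at the path's end. Against that stands C4-S1 at 2.24 Å at the saddle. The forecast of 2.20 Å for C4-S1 is 0.04 Å shorter than the calculated value. The same bond carries a C4-S1 bond order of 0.46.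

And the bond that breaks? C4-Cl3 carries a C4-Cl3 bond order of 0.82. Its length is C4-Cl3 at 1.71 Å at the path's start, set against C4-Cl3 at 1.87 Å in the transition structure. The forecast of 2.12 Å for C4-Cl3 is 0.25 Å longer than the calculated value. The potential stands in for ωB97M-V in def2-TZVPD. The energy of the saddle point was lowered by three tenths of a kcal/mol, to match DFT on like steps.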